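I start with what the forecaster could see. It had the drawn structures, the list of bonds that change, the method and the medium. It had no number from the calculation.

The reactant is `C[O:5][CH:9](C)[NH:3][NH:1]C`. The products are `C/[N:1]=[NH+:3]/[CH-:9]C` and `C[OH:5]`. I read the changes off the drawing. C9-O5 breaks. N1-H1 breaks. O5-H1 forms. The reacting atoms H1, N1, N3, C9 and O5 make a ring of five atoms at the saddle point. Methanol leaves. What remains carries a formal positive charge on N3 and a formal negative charge on C9.

Now the forecast. The forecaster reasoned that the product separates charge with nothing around it to help. It thought the oxygen a poor leaving group. It reasoned that the hydrogen would have to travel along a bent route inside the small ring, and that it would come off a weakly acidic nitrogen. For these reasons the forecaster expected a high barrier. The forecaster argued that a product lying high above the reactant should pull the saddle point toward the product side. It therefore expected the carbon-oxygen bond to be largely broken there. It expected the nitrogen-hydrogen bond to be considerably stretched as well, with the hydrogen on its way to oxygen.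

I turn to the calculation, geometry before energy. I begin at the reactant. The calculation gives a C9-O5 distance of 1.43 Å at the reactant end of the path and an N1-H1 distance of 1.02 Å. Then the saddle point. There it gives O5-H1 at 1.41 Å and C9-O5 at 2.39 Å and N1-H1 at 1.16 Å at the transition state.

How far has each bond gone? I need a measure, and I fix it now: charges are IAO charges and bond orders are Wiberg bond orders in the IAO basis, at B3LYP-D3(BJ)/def2-SVP. For the leaving group, C9-O5 has covered 79% of the way to its product bond order at the transition state. For the bond that gives up the hydrogen, N1-H1 has covered 40% of the way to its product bond order. For the bond that takes it, O5-H1 has covered 40% of the way to its product bond order. I put the two breaking bonds side by side: the bond order of N1-H1 at the transition state, 0.61, is larger than that of C9-O5, 0.20. As for the sequence, along the path N1-H1 lags behind C9-O5. The two bonds to hydrogen are a pair: along the path O5-H1 and N1-H1 change together. Over all three, the three forming and breaking bonds have made 53% of their change in bond order on average at the transition state. The calculation also gives a synchronicity of 0.76 at the transition state. And the path runs in one stage.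

Where does the charge go? On the oxygen the calculation gives -0.42 e on O5 at the reactant end of the path and -0.64 e on O5 at the transition state.

Now energy. The convention comes once: unless something else is named, an energy here is an electronic energy at ωB97M-V/def2-TZVP on geometries from B3LYP-D3(BJ)/def2-SVP in the gas phase, and a barrier is counted from the minimum at the reactant end of the path. The calculation gives a barrier of 48.5 kcal/mol in electronic energy above the minimum at the reactant end of the path at ωB97M-V/def2-TZVP//B3LYP-D3(BJ)/def2-SVP in the gas phase. For the whole step it gives a reaction energy of 23.4 kcal/mol in electronic energy between the minima at the two ends of the path at ωB97M-V/def2-TZVP//B3LYP-D3(BJ)/def2-SVP in the gas phase.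

I go through the verdicts one at a time. On the barrier: the blind forecast of 50.0 kcal/mol for the barrier in electronic energy above the minimum at the reactant end of the path at ωB97M-V/def2-TZVP//B3LYP-D3(BJ)/def2-SVP in the gas phase came out 1.5 kcal/mol too high, which counts as a hit. On the place of the saddle point: the blind forecast that the transition state would be late does not hold: the saddle point is central. On the carbon-oxygen distance: the blind forecast of 2.05 Å for C9-O5 at the transition state came out 0.34 Å too short. On the nitrogen-hydrogen distance: the forecast of 1.30 Å for N1-H1 came out 0.14 Å too long, which counts as a hit.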